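`C=[CH:5][CH:1](C)[C:2](=[O:4])[N:9](C)O`

Which bonds have to be made and broken among C1, C2, C5 and N9 in `C=[CH:5][CH:1](C)[C:2](=[O:4])[N:9](C)O>>C[CH:1]=[C:2]=[O:4].C=[CH:5][N:9](C)O`? The steps of one class all share one pattern of changing bonds between the same elements; in this step a carbon-nitrogen bond forms, a carbon-carbon bond breaks, a carbon-nitrogen bond breaks and a carbon-carbon single bond becomes a double bond; the members are steps that start from one molecule, taken from two public data sets and computed anew. In the steps of one class the same bonds change and the same ones share an atom; the members have at most 10 non-hydrogen atoms.

Now look at what you start from. The reactant is a single open-chain amide. Its carbonyl carbon C2 carries O4 by a double bond, and its nitrogen N9 bears a methyl group and a hydroxyl group. What sits on C1? You find a methyl group, a hydrogen and a vinyl group, attached through its inner carbon C5, whose other end is a methylene. Which new partner does N9 take? It takes C5. N9-C5 is the new bond, while C1-C5 breaks and N9-C2 breaks in the same step. C1-C2 rises to a double bond. At the saddle point, four of the five labelled atoms form a ring, namely C1, C2, N9 and C5, and O4 lies outside it. What do you end with? You end with two molecules. One is a ketene: C2 now carries C1 and O4, both by double bonds, and C1 bears its methyl group and a hydrogen. The other is a hydroxylamine, in which N9 now bears the vinyl group through C5.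

Electronic energies in the gas phase, barriers from the minimum at the reactant end of the path; both levels on geometries from B3LYP-D3(BJ)/def2-SVP. At M06-2X/def2-TZVP this step's barrier is 79.6 kcal/mol, at ωB97M-V/def2-TZVP 80.1 kcal/mol: a move by +0.5 kcal/mol. For that change the class's median is +0.1 kcal/mol over 419 steps computed alike; eight of ten lie between -1.2 kcal/mol and +1.2 kcal/mol; this step lies inside that span. In the median the class hardly moves, by +0.1 kcal/mol: what matters is the allowance; take the barrier at M06-2X/def2-TZVP of a next step computed alike and add the median of its class; the barrier at ωB97M-V/def2-TZVP should lie within 1.3 kcal/mol of that: in the class itself that held for eight of ten or more of the steps. Taken as it is, this step's barrier at M06-2X/def2-TZVP misses the one at ωB97M-V/def2-TZVP by 0.5 kcal/mol; adding the median gives 79.7 kcal/mol and leaves 0.4 kcal/mol: within the allowance. This step is itself among the 419 steps counted.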